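Here are the bonds you have to make and break, with every reacting atom labelled: `CC(=O)[N-:4][N+:7](C)=[CH2:9].C[C:2]#[C:5]CO>>CC(=O)[N:4]1[N:7](C)[CH2:9][C:5](CO)=[C:2]1C`. As drawn, from left to right, this step is a 1,3-dipolar cycloaddition of an azomethine imine to an alkyne.

What are the two partners? One molecule is the azomethine imine, an open chain of C9, N7 and N4. C9 is a methylene end, double-bonded to N7. N7 carries the formal positive charge and a methyl group. N4 carries the formal negative charge and an acetyl group. The other molecule is the alkyne, with C5-C2 as its triple bond. What sits on those two carbons? C2 bears a methyl group, and C5 bears a hydroxymethyl group. Now the changes. C9-C5 forms, joining the methylene end to the carbon with the hydroxymethyl group. N4-C2 forms, joining the acetyl-bearing nitrogen to the carbon with the methyl group. C9-N7 drops to a single bond. C5-C2 is a double bond in the product. You now have a five-membered ring of N4, N7, C9, C5 and C2, and the drawn product carries neither formal charge.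

Each barrier stands above the separated molecules; barriers are told in electronic energy, at B3LYP-D3(BJ)/def2-SVP; no structure was relaxed in a solvent model: each such model acts on the gas-phase geometries as they are. This step's barrier is 8.5 kcal/mol in the gas phase and 9.5 kcal/mol in a conductor-like polarizable continuum model of toluene, and the shift is +1.0 kcal/mol. Taking the 187 counted steps of the class together, a median shift of +1.7 kcal/mol is found, and a span of +1.0 kcal/mol to +3.0 kcal/mol for eight of ten; this step, itself counted, lies at the lower edge of that span. Where a further step of this class comes in, the estimate of the barrier in the conductor-like model of toluene is the value in the gas phase plus 1.7 kcal/mol; the margin on that is 1.3 kcal/mol, the farthest that the span runs from its median; the margin tells how well the one medium's barrier can stand in for the other's, nothing on the continuum model's accuracy; with 1.3 kcal/mol of margin on 1.7 kcal/mol, eight cases of ten share the sign of the shift, while its size runs from +1.0 kcal/mol to +3.0 kcal/mol. Carried out on this step, the rule gives 8.5 kcal/mol plus 1.7 kcal/mol, that is 10.2 kcal/mol, and the calculation in the conductor-like model of toluene has 9.5 kcal/mol, so that 0.7 kcal/mol lies between the two, inside the margin; without the 1.7 kcal/mol of the rule the gap is 1.0 kcal/mol.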